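`c1ccc([C:8]#[N+:4][S-:9])cc1.CCOC[C:2]#[CH:6]`

A phenyl group sits on C8 and an ethoxymethyl group sits on C2 in `c1ccc([C:8]#[N+:4][S-:9])cc1.CCOC[C:2]#[CH:6]>>CCOC[c:2]1[c:8](-c2ccccc2)[n:4][s:9][cH:6]1`. C8 is the carbon of the nitrile sulfide, bonded to N4, and N4 is bonded in turn to S9. The drawing puts a formal positive charge on N4 and a formal negative charge on S9. C2 is the inner carbon of the terminal alkyne, and C6, its partner at the end of the chain, carries a hydrogen. C8-N4 and C2-C6 are both drawn as triple bonds on the left.

The product is drawn with a five-membered ring that holds one nitrogen and one sulfur. The phenyl group and the ethoxymethyl group stand there on adjacent ring carbons, C8 and C2, and C6 keeps its hydrogen next to S9. Two bonds form: C8-C2 and S9-C6.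

As drawn, from left to right, this step is a 1,3-dipolar cycloaddition of a nitrile sulfide to an alkyne.

Where do the structures behind the energies come from? The saddle point and the minima on both sides were optimised at B3LYP-D3(BJ)/def2-SVP, and every other level named below is a single point on those geometries. That leaves three questions. How high is the barrier at each level? What is the reaction energy at each level? How far does each barrier stand from the one at the level of the optimisation?

The barrier comes before the rest. As the convention for what comes next, the level is B3LYP-D3(BJ)/def2-SVP in the gas phase, the energies are given in electronic energy and a barrier is counted from the separated molecules, unless something else is named. The alkyne and the nitrile sulfide meet a 7.4 kcal/mol barrier in electronic energy above the separated molecules at B3LYP-D3(BJ)/def2-SVP in the gas phase. With the basis set kept, the next single point gives an 18.4 kcal/mol barrier in electronic energy above the separated molecules at B3LYP/def2-SVP//B3LYP-D3(BJ)/def2-SVP in the gas phase. A change of basis set comes next, and the step then has a 10.7 kcal/mol barrier in electronic energy above the separated molecules at B3LYP-D3(BJ)/def2-TZVP//B3LYP-D3(BJ)/def2-SVP in the gas phase. The other functional, on that basis set, yields a 9.9 kcal/mol barrier in electronic energy above the separated molecules at PBE0-D3(BJ)/def2-TZVP//B3LYP-D3(BJ)/def2-SVP in the gas phase.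

What separates the two sides of the step, once the five-membered ring stands? The optimised minima have a -81.7 kcal/mol reaction energy in electronic energy between the separate, relaxed molecules of the two sides at B3LYP-D3(BJ)/def2-SVP in the gas phase. The single point on the same basis set gives a -72.1 kcal/mol reaction energy in electronic energy between the separate, relaxed molecules of the two sides at B3LYP/def2-SVP//B3LYP-D3(BJ)/def2-SVP in the gas phase. The change of basis set brings a -77.8 kcal/mol reaction energy in electronic energy between the separate, relaxed molecules of the two sides at B3LYP-D3(BJ)/def2-TZVP//B3LYP-D3(BJ)/def2-SVP in the gas phase. The other functional closes the series with a -90.0 kcal/mol reaction energy in electronic energy between the separate, relaxed molecules of the two sides at PBE0-D3(BJ)/def2-TZVP//B3LYP-D3(BJ)/def2-SVP in the gas phase.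

How far, then, does each barrier stand from the reference? The levels come in the same order as above. For the level that keeps the basis set, with B3LYP-D3(BJ)/def2-SVP as the reference, B3LYP/def2-SVP//B3LYP-D3(BJ)/def2-SVP gives a barrier, counted from the separated molecules, that is 11.0 kcal/mol higher, in electronic energy in the gas phase. For the change of basis set, with B3LYP-D3(BJ)/def2-SVP as the reference, B3LYP-D3(BJ)/def2-TZVP//B3LYP-D3(BJ)/def2-SVP gives a barrier, counted from the separated molecules, that is 3.3 kcal/mol higher, in electronic energy in the gas phase. For the other functional, with B3LYP-D3(BJ)/def2-SVP as the reference, PBE0-D3(BJ)/def2-TZVP//B3LYP-D3(BJ)/def2-SVP gives a barrier, counted from the separated molecules, that is 2.5 kcal/mol higher, in electronic energy in the gas phase.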